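Look at the two partners as drawn, and begin with what sits on the reacting atoms. In `CC(=O)[N-:1][N+:4](C)=[CH2:5]`, N1 carries an acetyl group and a formal negative charge. N4 beside it carries a methyl group and a formal positive charge, and C5, joined to N4 by a double bond, is a bare methylene end. In `c1cc([C:6]#[CH:2])co1`, C6 carries the furan ring, while C2 at the other end of the triple bond carries a hydrogen.

Put the two partners together and you get `CC(=O)[N-:1][N+:4](C)=[CH2:5].c1cc([C:6]#[CH:2])co1>>CC(=O)[N:1]1[N:4](C)[CH2:5][C:6](c2ccoc2)=[CH:2]1`. Which bonds change? Two bonds must form, C5-C6 and N1-C2. C5-N4 drops to a single bond, and the triple bond C6-C2 ends as a double bond. The product `CC(=O)N1C=C(c2ccoc2)CN1C` holds a five-membered ring.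

The step drawn here, read from left to right, is a 1,3-dipolar cycloaddition of an azomethine imine to an alkyne.

What would you predict from the drawing alone? The forecaster pictured both new bonds forming in one transition state. The forecaster reasoned that the acetyl group would spread the charge on N1 and deactivate the dipole. It expected the furan ring to activate the alkyne only mildly. For the energy of the whole step, the forecaster reasoned that two pi bonds would give way to two new single bonds. It also expected conjugation in the product to help, with the acetyl group on one side and the furan ring on the other.

Now, how high is the barrier? Here the level is ωB97M-V/def2-TZVP//B3LYP-D3(BJ)/def2-SVP in the gas phase, energies are told in electronic energy and a barrier is measured from the separated molecules, save where something else is named. The calculation arrives at an 11.6 kcal/mol barrier at ωB97M-V/def2-TZVP//B3LYP-D3(BJ)/def2-SVP in the gas phase, in electronic energy, above the separated molecules. The blind forecast of 16.0 kcal/mol for the barrier in electronic energy above the separated molecules at ωB97M-V/def2-TZVP//B3LYP-D3(BJ)/def2-SVP in the gas phase came out 4.4 kcal/mol too high.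

What happens when you keep the geometries and change the method? On the geometries optimised at B3LYP-D3(BJ)/def2-SVP, the saddle point's and those of the minima on both sides, the barrier in electronic energy above the separated molecules in the gas phase comes to 7.9 kcal/mol at B3LYP-D3(BJ)/def2-SVP, 15.8 kcal/mol at B3LYP/6-31G(d), 11.2 kcal/mol at B3LYP-D3(BJ)/def2-TZVP, 12.6 kcal/mol at M06-2X/def2-TZVP and 11.6 kcal/mol at ωB97M-V/def2-TZVP. Now take the shifts one at a time, beginning with the smallest basis on the new side. Set against B3LYP-D3(BJ)/def2-SVP, B3LYP/6-31G(d)//B3LYP-D3(BJ)/def2-SVP raises the barrier, counted from the separated molecules, by 7.9 kcal/mol (this shift includes the effect of dropping the dispersion correction); both barriers are in electronic energy in the gas phase. And with the same functional family on the triple-zeta basis? Set against B3LYP-D3(BJ)/def2-SVP, B3LYP-D3(BJ)/def2-TZVP//B3LYP-D3(BJ)/def2-SVP raises the barrier, counted from the separated molecules, by 3.3 kcal/mol; both barriers are in electronic energy in the gas phase. For the third method, set against B3LYP-D3(BJ)/def2-SVP, M06-2X/def2-TZVP//B3LYP-D3(BJ)/def2-SVP raises the barrier, counted from the separated molecules, by 4.7 kcal/mol; both barriers are in electronic energy in the gas phase.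

Where does the step lead? The path ends with a -53.7 kcal/mol reaction energy at ωB97M-V/def2-TZVP//B3LYP-D3(BJ)/def2-SVP in the gas phase, in electronic energy, between the minima at the two ends of the path. The same minima give a -53.7 kcal/mol reaction energy at B3LYP-D3(BJ)/def2-SVP in the gas phase, in electronic energy, between the minima at the two ends of the path. A third figure is a -64.3 kcal/mol reaction energy at ωB97M-V/def2-TZVP//B3LYP-D3(BJ)/def2-SVP in the gas phase, in electronic energy, between the separate, relaxed molecules of the two sides. The blind forecast of -52.0 kcal/mol for the reaction energy in electronic energy between the separate, relaxed molecules of the two sides at ωB97M-V/def2-TZVP//B3LYP-D3(BJ)/def2-SVP in the gas phase came out 12.3 kcal/mol too high.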